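`Fc1cc(F)cc([C:5]2=[CH:3][CH:2]=[CH:7][C@@H:4]2[SiH3:1])c1>>Fc1cc(F)cc([C:5]2([SiH3:1])[CH:3]=[CH:2][CH:7]=[CH:4]2)c1`

`CO[C:5]1=[CH:3][CH:2]=[CH:7][C@@H:4]1[SiH3:1]>>CO[C:5]1([SiH3:1])[CH:3]=[CH:2][CH:7]=[CH:4]1`

Read from left to right, both reactions drawn here are of one class: each is a [1,5]-sigmatropic shift of a silyl group around a cyclopentadiene ring.

Common to the 3,5-difluorophenyl member and the methoxy member is a cyclopentadiene ring of five carbon atoms, which stays closed from reactant to product and carries a silyl group. Each reactant has this silyl group on C4, the one saturated ring carbon, where a hydrogen atom is the other substituent. C4 is bonded to C5 and to C7, and the ring runs on from C5 through C3 and C2 to C7, with double bonds at C5-C3 and C2-C7. In both reactions the Si1-C5 bond forms and the Si1-C4 bond breaks. C5-C3 drops to a single bond, C2-C7 drops to a single bond, C4-C7 rises to a double bond and C3-C2 rises to a double bond. The members differ in one group, which sits directly on C5, the atom at which the new bond to silicon forms: a 3,5-difluorophenyl group, bonded through a ring carbon, in the 3,5-difluorophenyl member, and a methoxy group, bonded through oxygen, in the methoxy member. Each product is an isomer of its reactant in which C5 is the saturated ring carbon, bearing the silyl group and the group that differs, and C4 carries hydrogen alone.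

At 1.0 kcal/mol or less a gap counts as too close to call; the geometries come from B3LYP-D3(BJ)/def2-SVP for both levels; a barrier means, for both members, the height above the reactant at its lowest located minimum; electronic energy and the gas phase apply to every barrier here. At B3LYP/def2-SVP the calculation gives 17.8 kcal/mol for the 3,5-difluorophenyl member and 21.9 kcal/mol for the methoxy member: the two lie 4.1 kcal/mol apart, and the 3,5-difluorophenyl member has the lower barrier. At B3LYP-D3(BJ)/def2-SVP, the 3,5-difluorophenyl member has a barrier of 17.2 kcal/mol and the methoxy member one of 20.9 kcal/mol, a gap of 3.7 kcal/mol with the 3,5-difluorophenyl member as the lower. From B3LYP/def2-SVP to B3LYP-D3(BJ)/def2-SVP the 3,5-difluorophenyl member's barrier moves by -0.6 kcal/mol and the methoxy member's by -1.0 kcal/mol; taken as the methoxy member's barrier less the 3,5-difluorophenyl member's, the gap is +4.1 kcal/mol at B3LYP/def2-SVP and +3.7 kcal/mol at B3LYP-D3(BJ)/def2-SVP, a move of 0.4 kcal/mol. With 132 pairs of 107 reactions of this class counted, a barrier's move has a median size of 0.8 kcal/mol, a gap's move one of 0.4 kcal/mol, and eight of ten gaps move by no more than 0.6 kcal/mol; counted over the 102 pairs whose gap is called at B3LYP/def2-SVP: the same order at B3LYP-D3(BJ)/def2-SVP in 94, the other order in none, too close to call in 8; this pair is among those counted. Should a further pair of this class come up, take the gap at B3LYP/def2-SVP as the estimate of the gap at B3LYP-D3(BJ)/def2-SVP, usually to within 0.6 kcal/mol; against a gap's 0.4 kcal/mol, a barrier's own median move is 0.8 kcal/mol: twice as much or more; how true either level is lies outside these numbers. This pair's own move of the gap, 0.4 kcal/mol, lies within the 0.6 kcal/mol that covers eight cases of ten; the pair's order holds: the 3,5-difluorophenyl member has the lower barrier at B3LYP/def2-SVP and at B3LYP-D3(BJ)/def2-SVP.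

How often such an estimate holds was counted on some computed cases of the class; for further cases it may hold less often.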